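I start with what is drawn. One molecule is `Cl[C:3]#[N+:4][N-:2]c1ccccc1`. Chlorine sits on C3. C3 is joined to N4, N4 is joined to N2, and N2 carries the phenyl ring. The other molecule is `CO[C:9]#[CH:7]`. The methoxy group sits on C9, and C7 carries a hydrogen. I count the reacting ends: C3 and N2 on one molecule, C7 and C9 on the other. Two ends meet two ends, and a ring of five atoms closes. There are two ways to pair them.

I write down one way: `Cl[C:3]#[N+:4][N-:2]c1ccccc1.CO[C:9]#[CH:7]>>CO[c:9]1[n:2](-c2ccccc2)[n:4][c:3](Cl)[cH:7]1`. Here C3-C7 forms and N2-C9 forms. The product is `COc1cc(Cl)nn1-c1ccccc1`. The carbon with the methoxy group now stands next to the nitrogen with the phenyl ring. This is the substituted carbon at nitrogen path.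

I write down the other way: `Cl[C:3]#[N+:4][N-:2]c1ccccc1.CO[C:9]#[CH:7]>>CO[c:9]1[c:3](Cl)[n:4][n:2](-c2ccccc2)[cH:7]1`. Here C3-C9 forms and N2-C7 forms. The product is `COc1cn(-c2ccccc2)nc1Cl`. The carbon with the methoxy group now stands next to the carbon with the chlorine. The hydrogen-bearing carbon stands next to the nitrogen with the phenyl ring. This is the substituted carbon at carbon path.

I turn to the forecaster. The forecaster reasoned that both molecules would be strongly polarized. It reasoned that C3 would be the electrophilic end and that chlorine would sharpen this. It thought that N2 would be the nucleophilic end. The forecaster reasoned that the oxygen lone pair would push density onto C7. It expected C9 to be comparatively poor in electrons. The forecaster argued that bonding C3 to C7 and N2 to C9 would match both pairs of ends. It expected the other pairing to be mismatched at both ends. The forecaster expected that the substituted carbon at nitrogen path would have the lower barrier.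

Unless the sentence names something else, read every energy as electronic energy at ωB97M-V/def2-TZVP on geometries from B3LYP-D3(BJ)/def2-SVP in the gas phase and every barrier as measured from the separated molecules. The two barriers: the blind forecast that the substituted carbon at nitrogen path would have the lower barrier does not hold: the barrier in electronic energy above the separated molecules at ωB97M-V/def2-TZVP//B3LYP-D3(BJ)/def2-SVP in the gas phase on the substituted carbon at nitrogen path, 5.1 kcal/mol, and that on the substituted carbon at carbon path, 5.7 kcal/mol, are about the same. I write the spacing as one figure: the barrier in electronic energy above the separated molecules at ωB97M-V/def2-TZVP//B3LYP-D3(BJ)/def2-SVP in the gas phase of the substituted carbon at carbon path and that of the substituted carbon at nitrogen path lie 0.6 kcal/mol apart, which counts as about the same. I commit to this reading of the fork: the substituted carbon at nitrogen path and the substituted carbon at carbon path lie too close to name a winner.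

Now I go to the saddle points. The charges are IAO charges and the bond orders are of Wiberg's kind, in the IAO basis, at B3LYP-D3(BJ)/def2-SVP. At each transition state the reacting atoms form a ring of five atoms. I take the substituted carbon at nitrogen path. Its saddle point shows lengths of 2.45 Å for C3-C7 and 2.46 Å for N2-C9 at the transition state of the substituted carbon at nitrogen path. How do those two bonds compare in progress? At the transition state of the substituted carbon at nitrogen path, C3-C7 and N2-C9 are about equally far along.

I take the substituted carbon at carbon path. Its saddle point shows lengths of 2.34 Å for C3-C9 and 2.62 Å for N2-C7 at the transition state of the substituted carbon at carbon path. I ask the same question here. C3-C9 and N2-C7 are about equally far along at the transition state of the substituted carbon at carbon path.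

Where on the path do these saddle points stand? The transition state is early in both paths. Next I look at C3 and N2. The two paths are about the same in the charge on C3 and the charge on N2, all at the transition state.

Now the products, which differ in what stands next to what. The reaction energy in electronic energy between the separate, relaxed molecules of the two sides at ωB97M-V/def2-TZVP//B3LYP-D3(BJ)/def2-SVP in the gas phase on the substituted carbon at nitrogen path, -124.6 kcal/mol, is lower than that on the substituted carbon at carbon path, -120.0 kcal/mol.

One more look at the two barriers. The barrier in electronic energy above the separated molecules at B3LYP-D3(BJ)/def2-SVP in the gas phase on the substituted carbon at carbon path, 2.6 kcal/mol, is higher than that on the substituted carbon at nitrogen path, 1.5 kcal/mol.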